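I start with what is drawn. The diene is `[CH2:4]=[CH:1]/[CH:5]=[CH:6]/Cl`. Chlorine sits on C6, and C4 is a bare methylene end. The partner is `O=C1[CH:7]=[CH:2]C(=O)C(F)=C1`, a six-membered ring with two carbonyl groups. C2 and C7 each stand next to one carbonyl carbon. The fluorine sits on the other double bond of that ring. C4-C7 forms and C6-C2 forms. C1-C5 rises to a double bond, while C4-C1, C5-C6 and C2-C7 drop to single bonds. The product is `O=C1C(F)=CC(=O)[C@@H]2CC=C[C@@H](Cl)[C@H]12`. The transition state is exo, a ring of six reacting atoms.

Now the expectation. The forecaster reasoned that two carbonyl groups beside the reacting double bond, helped by the fluorine, would make the quinone electron-poor and the climb easy. It thought that the chlorine on C6 would slow the addition a little. For the reaction energy one would expect a clear release from turning two pi bonds into two sigma bonds. The forecaster argued that lost conjugation in the quinone should trim that release.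

I need an energy, and a convention comes with it: barriers are counted from the separated molecules; unless something else is named they are given in electronic energy, in the gas phase, at ωB97M-V/def2-TZVP//B3LYP-D3(BJ)/def2-SVP. The saddle point then stands at a barrier in electronic energy above the separated molecules at ωB97M-V/def2-TZVP//B3LYP-D3(BJ)/def2-SVP in the gas phase that comes to 17.1 kcal/mol. On the height of the climb, the blind forecast of 17.0 kcal/mol for the barrier in electronic energy above the separated molecules at ωB97M-V/def2-TZVP//B3LYP-D3(BJ)/def2-SVP in the gas phase was 0.1 kcal/mol too low, which counts as a hit. The product side shows a -45.2 kcal/mol reaction energy in electronic energy between the separate, relaxed molecules of the two sides at ωB97M-V/def2-TZVP//B3LYP-D3(BJ)/def2-SVP in the gas phase. The blind forecast of -27.0 kcal/mol for the reaction energy in electronic energy between the separate, relaxed molecules of the two sides at ωB97M-V/def2-TZVP//B3LYP-D3(BJ)/def2-SVP in the gas phase was 18.2 kcal/mol too high.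

Next I change the kind of energy, one step at a time. For the zero-point term, going from electronic energy to electronic energy with zero-point energy at B3LYP-D3(BJ)/def2-SVP in the gas phase raises the barrier, counted from the separated molecules, by 1.7 kcal/mol. For the thermal term, going from electronic energy to enthalpy at B3LYP-D3(BJ)/def2-SVP in the gas phase moves the barrier, counted from the separated molecules, by 0.9 kcal/mol, which counts as about the same. The free energy of activation is the free-energy difference between the saddle point and the chosen starting point, with the thermal and entropic terms of both included. In the harmonic treatment I get a barrier in free energy (harmonic, 1 atm) above the separated molecules at ωB97M-V/def2-TZVP//B3LYP-D3(BJ)/def2-SVP in the gas phase that comes to 32.4 kcal/mol. With the low modes damped, the calculation has a barrier in free energy (low modes after Grimme, 1 atm) above the separated molecules at ωB97M-V/def2-TZVP//B3LYP-D3(BJ)/def2-SVP in the gas phase that comes to 33.0 kcal/mol. Changing the standard state leaves a barrier in free energy (low modes after Grimme, 1 M) above the separated molecules at ωB97M-V/def2-TZVP//B3LYP-D3(BJ)/def2-SVP in the gas phase that comes to 31.1 kcal/mol.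

Now I move the starting point. The two partners form a complex, and from it I find a barrier in electronic energy above the complex of the two partners at ωB97M-V/def2-TZVP//B3LYP-D3(BJ)/def2-SVP in the gas phase that comes to 19.6 kcal/mol. The same zero with damped low modes yields a barrier in free energy (low modes after Grimme, 1 atm) above the complex of the two partners at ωB97M-V/def2-TZVP//B3LYP-D3(BJ)/def2-SVP in the gas phase that comes to 22.2 kcal/mol. At the level of the geometry, counted from the complex of the two partners the barrier in electronic energy at B3LYP-D3(BJ)/def2-SVP in the gas phase is 5.7 kcal/mol higher than counted from the separated molecules. One caution: in a basis of this size each partner borrows the other's basis functions once the two are close, which lowers the complex and the transition state by a few kcal/mol against the separated molecules (basis-set superposition).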